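`C=C/[CH:6]=[CH:9]\[CH:2]=[CH:4]/[CH2:3]C1CCC1>>C=C[CH2:6]/[CH:9]=[CH:2]\[CH:4]=[CH:3]\C1CCC1`

`C=C/[CH:6]=[CH:9]\[CH:2]=[CH:4]/[CH2:3]C(=O)OCC>>C=C[CH2:6]/[CH:9]=[CH:2]\[CH:4]=[CH:3]\C(=O)OCC`

The two reactions shown share their class: either one, taken from left to right as drawn, is a [1,5]-sigmatropic hydrogen shift.

The two structures differ in one group on C3: the cyclobutyl member carries a cyclobutyl group there, the ethoxycarbonyl member an ethoxycarbonyl group. The cyclobutyl group is a ring of four carbon atoms, joined to the chain through one of them; the ethoxycarbonyl group is joined through its carbonyl carbon. On the left-hand side of each reaction stands an open-chain triene: a terminal vinyl group on C6, the double bonds C6-C9 and C2-C4, and C3 as a saturated carbon that bears H3 and the group. On the right-hand side stands an isomer of that triene, in which C6 is the saturated carbon, bearing H3 between the vinyl group and a diene. The right-hand side has the H3-C6 bond, which the left-hand side lacks, and H3-C3 is lost. C3-C4 and C2-C9 are double bonds on the right-hand side and single on the left; C4-C2 and C9-C6 are single on the right-hand side and double on the left. In both members and on both sides the group sits directly on C3, one of the atoms whose bonds change: on the left C3 also bears H3, on the right it is an end of the double bond C3-C4.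

A difference of 1.0 kcal/mol or less is too close to call; above that, the lower reaction energy is the more negative or less positive one; the four numbers rest on the structures optimised at B3LYP-D3(BJ)/def2-SVP, on which the harmonic frequencies are computed at the same level; what is compared throughout is the reaction energy at B3LYP-D3(BJ)/def2-SVP in the gas phase; one definition serves both members: right-hand side less left-hand side, taken between the reactant and the product, each at its lowest located minimum; in the free energies the temperature is 298.15 K and each molecule is an ideal gas at 1 atm. The cyclobutyl member's reaction energy in electronic energy amounts to 4.9 kcal/mol, the ethoxycarbonyl member's to 1.8 kcal/mol: the ethoxycarbonyl member is lower in reaction energy by 3.1 kcal/mol. The cyclobutyl member has a reaction energy of 4.0 kcal/mol in free energy, the ethoxycarbonyl member one of 1.3 kcal/mol: the ethoxycarbonyl member is lower in reaction energy by 2.7 kcal/mol. The ethoxycarbonyl member's reaction energy less the cyclobutyl member's equals the energy of an exchange on paper, in which the ethoxycarbonyl member's reaction runs forwards and the cyclobutyl member's backwards. Between electronic energy and free energy the shifts in reaction energy are -0.9 kcal/mol for the cyclobutyl member, -0.5 kcal/mol for the ethoxycarbonyl member; the difference was -3.1 kcal/mol and becomes -2.7 kcal/mol: a change of 0.4 kcal/mol. In this class, where 206 pairs of 137 reactions are counted, this change of the kind of energy shifts a reaction energy by 0.4 kcal/mol and the difference within a pair by 0.4 kcal/mol, median sizes; in eight pairs out of ten the difference changes by at most 0.8 kcal/mol; a lower member can be named in electronic energy in 120 pairs: in free energy the same member is lower in 101, the other in none, and the call is too close in 19; the pairs counted for the class include this pair. If a pair is a new one of this class, the difference in electronic energy serves as the estimate in free energy, to within 0.8 kcal/mol eight times out of ten; the lower member stays the lower in 101 of 120 pairs that can be ranked; for a single reaction energy the median shift, 0.4 kcal/mol, is not above the 0.4 kcal/mol by which a difference changes; the 0.8 kcal/mol reflects how the differences scatter, not how accurate the harmonic treatment is. For this pair the rule is off by 0.4 kcal/mol, a miss within the 0.8 kcal/mol that covers eight pairs in ten; in electronic energy as in free energy, the lower reaction energy belongs to the ethoxycarbonyl member.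

How often such an estimate holds was counted on some computed cases of the class; for further cases it may hold less often.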